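The amide nitrogen of `CC(=O)N[CH:9]=[CH2:2]` sits on C9, one end of the alkene; the acetyl group is on that nitrogen, and C2, the other end, is a bare methylene. In the pyridazine `[cH:6]1[cH:11][cH:3][n:10][n:5][cH:8]1`, C3 and C8 each carry one hydrogen and stand next to the ring nitrogens N10 and N5, which are bonded to each other. The product side is `CC(=O)N[C@H:9]1[C@H:8]2[CH:6]=[CH:11][C@H:3]([N:10]=[N:5]2)[CH2:2]1`. As drawn, from left to right, this step is a Diels-Alder reaction of an azine with an alkene.

Two bonds form: C3-C2 forms between the ring carbon next to N10 and the methylene end, and C8-C9 forms between the ring carbon next to N5 and the amide-bearing carbon. The alkene's C2-C9 drops to a single bond. In the pyridazine ring, C3-N10, N5-C8, C11-C3 and C6-C8 each drop to a single bond, while N10-N5 rises to a double bond and C6-C11 rises to a double bond. On the product side, C3 is bonded to N10, C11, C2 and its hydrogen, and C8 to N5, C6, C9 and its hydrogen. C9 carries the amide nitrogen, C8, C2 and one hydrogen, and C2 is now a ring methylene. Three two-atom bridges link C3 and C8: C11 and C6, N10 and N5, C2 and C9. Each ring of the product cage has six members. C3, C8 and C9 are drawn as stereocentres.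

Reaction energies are differences between the separate, relaxed molecules of the two sides; both levels are run on one set of geometries, from B3LYP-D3(BJ)/def2-SVP; the energies are electronic, in the gas phase. For this step the calculation gives a reaction energy of 3.4 kcal/mol at B3LYP/def2-SVP and of -5.0 kcal/mol at B3LYP-D3(BJ)/def2-SVP; the shift is -8.4 kcal/mol; so the reaction energy changes sign with the level. Among the 586 steps counted for this class, shifts run from -12.3 kcal/mol to -8.6 kcal/mol in eight cases of ten, with a median of -10.4 kcal/mol; this step is among those counted and lies over that span. Given a further step of the class, its reaction energy at B3LYP/def2-SVP less 10.4 kcal/mol stands for the one at B3LYP-D3(BJ)/def2-SVP, give or take 1.9 kcal/mol, as far as that span reaches from the median; the margin is on the shift between the two levels alone, not on how accurate either level is. Applied to this step, the rule turns 3.4 kcal/mol into -7.0 kcal/mol (less 10.4 kcal/mol), where B3LYP-D3(BJ)/def2-SVP gives -5.0 kcal/mol, a gap of 2.0 kcal/mol, outside the margin.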